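Which bonds change in the step `C[C:1](C)([O:4]N)[CH2:9][NH2:2]>>C[C:1](C)([NH2:2])[CH2:9][O:4]N`, and how high is its barrier? In the reactant, C1 carries two methyl groups, the methylene carbon C9 and the oxygen O4 of an aminooxy group, and it bears no hydrogen. C9 carries two hydrogens and the amino nitrogen N2, which has two hydrogens of its own. O4 has no hydrogen, and its second neighbour is the unlabelled nitrogen of the aminooxy group. Sorted by what happens to the bonds, this step stands with steps that start from one molecule, from two public data sets, recomputed at one level, in which likewise a carbon-nitrogen bond forms, a carbon-oxygen bond forms, a carbon-nitrogen bond breaks and a carbon-oxygen bond breaks. The sorting looks at the changing bonds and at which of them share an atom, at nothing beyond in the molecule; the members hold up to 9 non-hydrogen atoms. The reactant is an open-chain amine that also holds an aminooxy group, and the product is an isomer of it. The step exchanges these two groups between the neighbouring carbons C1 and C9. C1-O4 breaks and C9-N2 breaks. At the saddle point the reacting atoms C1, N2, C9 and O4 form a ring of four atoms. New in the product are C1-N2 and C9-O4: C1 now bears the amino group beside its two methyl groups, and C9 bears the aminooxy group through O4. In this class one molecule passes through the saddle point; its barriers here are measured from the minimum at the reactant end of the path, at B3LYP-D3(BJ)/def2-SVP, gas phase, on that level's own geometries and harmonic frequencies. A barrier with zero-point energy is the electronic barrier plus the change in the energy that vibrations retain at absolute zero. In electronic energy the barrier is 83.2 kcal/mol, with zero-point energy 79.4 kcal/mol: this step's correction comes to -3.8 kcal/mol. In the 104 steps counted for this class the median correction is -4.0 kcal/mol, four in five from -4.6 kcal/mol to -2.8 kcal/mol; this step's correction lies inside that range. Taking 4.0 kcal/mol off the electronic barrier of each of these steps gave the one with zero-point energy to within 1.2 kcal/mol in at least four cases in five: the margin to keep. Checked on this step itself: 79.2 kcal/mol from the rule, 79.4 kcal/mol from the calculation, a distance of 0.2 kcal/mol, inside the margin.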